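Question: for the rearrangement `Fc1cc(F)cc(/[CH:7]=[CH:2]\[O:8][CH2:4][CH:5]=[CH2:6])c1>>Fc1cc(F)cc([C@@H:7]([CH2:6][CH:5]=[CH2:4])[CH:2]=[O:8])c1`, how high is the barrier, how long are the forming and the breaking bond at the saddle point, and where along the path does that saddle point lie?

The forecaster could see the two drawn structures, the bonds that change and the chair ring of six reacting atoms that was asked about; it saw no energy, no length and no bond order. The structures themselves say this much. In `Fc1cc(F)cc(/[CH:7]=[CH:2]\[O:8][CH2:4][CH:5]=[CH2:6])c1` the oxygen O8 links the enol ether carbon C2 to the allylic methylene C4, and the difluorophenyl ring stands on C7. In `Fc1cc(F)cc([C@@H:7]([CH2:6][CH:5]=[CH2:4])[CH:2]=[O:8])c1` the same ring stands on a carbon with four single bonds. C7-C6 forms and O8-C4 breaks. C2-O8 rises to a double bond, and C4-C5 rises to a double bond. C7-C2 drops to a single bond, and C5-C6 drops to a single bond. The enol ether ends as an aldehyde.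

The forecaster reasoned that both carbons of the new bond would carry some radical-like character at the saddle point. It expected the aryl group on C7 to stabilise that character and so to bring the barrier below that of the bare parent ether. The forecaster thought that the conjugation of the ring with the enol ether double bond would be given up as C7 becomes tetrahedral, and that this would offset part of the gain. The meta fluorines were expected to matter only slightly. The forecaster also assumed that the aryl group would make the saddle point somewhat dissociative, so that the carbon-oxygen bond should already be stretched while the carbon-carbon contact should still be long. From a breaking bond that has gone some way and a forming bond that has not, the forecaster concluded that the saddle point should lie about midway.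

Now the calculation, beginning with the geometry. The ether bond starts with O8-C4 at 1.43 Å at the reactant end of the path, and the optimised saddle point has O8-C4 at 2.01 Å at the transition state. On this length, the forecast of 1.92 Å for O8-C4 is 0.09 Å shorter than the calculated value and counts as a hit. The other end of the ring shows C7-C6 at 2.47 Å, against C7-C6 at 1.56 Å at the product end of the path. The blind forecast of 2.30 Å for C7-C6 at the transition state is 0.17 Å shorter than the calculated value.

The next question is how far each bond has come. A word on the measures used: the bond orders are of Wiberg's kind, in the IAO basis and the charges are IAO charges. At the saddle point one finds an O8-C4 bond order of 0.37 at the transition state and a C7-C6 bond order of 0.25. Set against the whole change of each bond, O8-C4 stands at 60% of its change in bond order, while C7-C6 stands at 26% of its change in bond order. For the pair, the two forming and breaking bonds have made 43% of their change in bond order on average. As to the place of the saddle point on the path, the blind forecast that the transition state would be central holds: this is a central transition state.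

The energy remains. The convention is this: unless something else is named, an energy here is an electronic energy at B3LYP-D3(BJ)/def2-SVP in the gas phase, and a barrier is counted from the minimum at the reactant end of the path. From reactant to product the rearrangement comes with a reaction energy of -10.7 kcal/mol in electronic energy between the minima at the two ends of the path at B3LYP-D3(BJ)/def2-SVP in the gas phase. Single points on the same structures give a 32.6 kcal/mol barrier in electronic energy above the minimum at the reactant end of the path at M06-2X/def2-TZVP//B3LYP-D3(BJ)/def2-SVP in the gas phase. A further functional yields a 31.8 kcal/mol barrier in electronic energy above the minimum at the reactant end of the path at ωB97X-D/def2-TZVP//B3LYP-D3(BJ)/def2-SVP in the gas phase. The climb at the level of the geometry itself comes out as a 25.5 kcal/mol barrier in electronic energy above the minimum at the reactant end of the path at B3LYP-D3(BJ)/def2-SVP in the gas phase. For that height, the blind forecast of 26.0 kcal/mol for the barrier in electronic energy above the minimum at the reactant end of the path at B3LYP-D3(BJ)/def2-SVP in the gas phase lies 0.5 kcal/mol over the calculated value and counts as a hit.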